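`C1CC1[N+:7](=[CH2:9])[O-:6].C/[CH:4]=[CH:1]/C=O`

Two bonds have to be made here, C9-C1 and O6-C4, and both can be read off the reaction as drawn: `C1CC1[N+:7](=[CH2:9])[O-:6].C/[CH:4]=[CH:1]/C=O>>C[C@H:4]1[O:6][N:7](C2CC2)[CH2:9][C@@H:1]1C=O`. As drawn, from left to right, this step is a 1,3-dipolar cycloaddition of a nitrone to an alkene.

On the left stand two molecules. The nitrone carries a cyclopropyl group on N7, a methylene end at C9 and the oxygen O6; N7 has a formal plus charge and O6 a formal minus charge. The partner is crotonaldehyde, an alkene in which C4 carries a methyl group and C1 carries a formyl group, the two groups drawn trans across the double bond. On the right stands one molecule, an isoxazolidine, a saturated five-membered ring of O6, N7, C9, C1 and C4. The new bond C9-C1 joins the methylene carbon to the carbon bearing the formyl group, and the new bond O6-C4 joins the oxygen to the carbon bearing the methyl group. No link between atoms is lost outright: C9-N7 drops to a single bond, and C1-C4 drops to a single bond. The formal charges are gone from the product, where N7 is neutral. C4 and C1 each carry one hydrogen and are drawn as stereocentres with a defined configuration.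

Each reaction energy is taken between the separate, relaxed molecules of the two sides; electronic energies in the gas phase are used throughout; one set of geometries, optimised at B3LYP-D3(BJ)/def2-SVP, serves both levels. For this step the calculation gives a reaction energy of -27.0 kcal/mol at B3LYP-D3(BJ)/def2-SVP and of -20.1 kcal/mol at B3LYP-D3(BJ)/def2-TZVP: the reaction energy shifts by +6.9 kcal/mol. In this class, with 482 steps counted, the median shift is +7.3 kcal/mol, with eight of ten between +6.2 kcal/mol and +8.4 kcal/mol; this step, one of those counted, lies inside that span. On a further step of the class, the class's rule gives that step's reaction energy at B3LYP-D3(BJ)/def2-TZVP as the one at B3LYP-D3(BJ)/def2-SVP plus 7.3 kcal/mol; 1.1 kcal/mol is the margin, as far as that span reaches from the median; that margin is on the change of level alone. On this step: -27.0 kcal/mol plus 7.3 kcal/mol gives -19.7 kcal/mol, where B3LYP-D3(BJ)/def2-TZVP gives -20.1 kcal/mol; the difference, 0.4 kcal/mol, is inside the margin. This step's reaction energy is better taken from ωB97M-V/def2-TZVP, which on the same geometries gives -31.8 kcal/mol.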